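Here is the step as drawn: `C1c2cc(cc(Cl)c2OC[N:4]1CCN1COc2c(cc(Cl)cc2C1)Cl)Cl.[Br:7][CH2:9]C=C>>C=C[CH2:9][N@@+:4]1(CCN2COc3c(Cl)cc(Cl)cc3C2)COc2c(Cl)cc(Cl)cc2C1.[Br-:7]`. The substrate holds two identical ring systems joined by a two-carbon chain. Each ring system is a benzene ring with two chlorines, fused to a six-membered ring that holds one oxygen and one nitrogen. N4 is the nitrogen of one of them. Its three neighbours are all carbons: a methylene that also bears oxygen, a methylene on the benzene ring, and the chain. C9 in the allyl bromide is a methylene that bears Br7 and sits next to the vinyl group. In the product N4 carries four carbons and a formal positive charge, and Br7 stands alone as bromide. So N4-C9 forms and C9-Br7 breaks.

The change drawn is a displacement of halide from an alkyl halide by a tertiary amine.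

I have one saddle point here. How high is its barrier? Which kind of energy do I quote, and counted from what? I take these in turn.

I fix the convention now: barriers count from the separated molecules, as gas-phase electronic energy, unless noted. A neural network potential named OrbMol v2 yielded coordinates and energies.

The bare figure comes next: the calculation puts the saddle point at a barrier of 25.8 kcal/mol in electronic energy above the isolated molecules. The path was traced from a single starting conformer.

Now the kind of energy. Low modes after Grimme enter here. Under that treatment each vibration's entropy lies between that of a harmonic oscillator and that of a free rotor, the softer the vibration the closer to the rotor, while zero-point energy and enthalpy stay harmonic. What becomes of the number in free energy? The same saddle point carries a barrier of 40.4 kcal/mol in free energy (low modes after Grimme, 298 K, 1 atm) above the isolated molecules. Free energy instead of electronic energy lifts the barrier from the separated molecules by 14.6 kcal/mol.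

Next the zero of the count. The two molecules can stand apart, or as the pair they form. Which number belongs to the pair? I return to electronic energy for this: the same saddle point carries a barrier of 32.5 kcal/mol in electronic energy above the complex of the two partners. From the complex of the two partners the electronic barrier is 6.7 kcal/mol higher than from the separated molecules. And in free energy? The computed figure is a barrier of 33.8 kcal/mol in free energy above the complex of the two partners. The potential imitates ωB97M-V/def2-TZVPD.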